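The reactant `CN1C[C@H:5]1[C:2]#[N:9]` is a three-membered ring made of one nitrogen and two carbons. The ring nitrogen bears a methyl group. One ring carbon is a methylene. The other, C5, carries a hydrogen and the cyano group, whose carbon is C2 and whose nitrogen is N9. In the product `[C-:2]#[N+:9][C@@H:5]1CN1C` the same ring and the same methyl group are still there, but C5 now holds the nitrogen end of the two-atom unit, N9 is drawn with a positive formal charge and C2 with a negative one.

Which bonds have to change? The whole step is `CN1C[C@H:5]1[C:2]#[N:9]>>CN1C[C@H:5]1[N+:9]#[C-:2]`. C5-C2 breaks and C5-N9 forms, while the triple bond between C2 and N9 is drawn on both sides. C5, C2 and N9 make up a ring of three atoms at the transition state.

What would one expect from the structures alone? The forecaster pictured C5 sliding sideways along the cyano unit through one transition state, so the passage should be a single stage with no intermediate. The forecaster reasoned that the cyano unit would take up negative charge and C5 positive charge on the way. It thought that the lone pair of the ring nitrogen could help C5 there, but it reasoned that the small ring would resist flattening at C5. The forecaster judged the product to be the less stable isomer, so the transition state should be late. On the same grounds the forecaster expected the old bond at C5 to stretch ahead of the shortening of the new one. The forecaster inferred its barrier from the intrinsic cost of the rearrangement and from the partial help of the ring nitrogen.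

Two conventions are needed to follow the path. For the energies, barriers are counted from the minimum at the reactant end of the path; unless something else is named they are given in electronic energy, in the gas phase, at B3LYP-D3(BJ)/def2-SVP. For the bonds, by bond order is meant the Wiberg bond order in the IAO basis, by charge the IAO charge.

Where do C5, C2 and N9 stand near the reactant end of the stretch? The calculation gives that at 4% of the stretch of the path in which the bonds change the electronic energy at B3LYP-D3(BJ)/def2-SVP in the gas phase is 41.5 kcal/mol above the minimum at the reactant end of the path, with C5-N9 at 2.21 Å (bond order 0.06), C5-C2 at 1.53 Å (0.94).

How high is the top? The calculation gives a barrier of 61.9 kcal/mol in electronic energy above the minimum at the reactant end of the path at B3LYP-D3(BJ)/def2-SVP in the gas phase. Beside it stands a barrier of 57.9 kcal/mol in electronic energy above the minimum at the reactant end of the path at ωB97M-V/def2-TZVP//B3LYP-D3(BJ)/def2-SVP in the gas phase. On the height, the blind forecast of 56.0 kcal/mol for the barrier in electronic energy above the minimum at the reactant end of the path at B3LYP-D3(BJ)/def2-SVP in the gas phase came out 5.9 kcal/mol too low.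

Where on the path does that top lie? According to the calculation, the transition state comes at 40% of the stretch of the path in which the bonds change. On its position, the blind forecast that the transition state would be late does not hold: judged by how far the bond changes have come, the transition state is central.

What does the three-atom ring look like on the product side of the top? The two distances from C5 are again the thing to look at, and the calculation gives that at 74% of the stretch of the path in which the bonds change the electronic energy at B3LYP-D3(BJ)/def2-SVP in the gas phase is 50.1 kcal/mol above the minimum at the reactant end of the path, with C5-N9 at 1.55 Å (bond order 0.79), C5-C2 at 2.04 Å (0.18).

Does the path hold anything besides this one passage? On its shape, the blind forecast that the path would run in one stage holds: the path has a single stage.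

Do the two bonds at C5 change one after the other? The calculation gives that C5-C2 is half changed at 43% of the stretch of the path in which the bonds change, and that C5-N9 is half changed at 48% of that stretch. On the sequence, the blind forecast that C5-C2 would change before C5-N9 along the path stays open: the calculation does not settle it.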